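In `O=[S:1]1(=O)[CH2:6][CH:3]=[CH:8][C@H:5]1c1ccccc1F` the sulfur S1 carries two oxygens and sits in a five-membered ring between the methylene carbon C6 and the carbon C5, which bears the fluorophenyl group. The other two ring atoms, C3 and C8, are joined by the ring's double bond. On the way to `O=[S:1]=O` and the diene `[CH2:6]=[CH:3]/[CH:8]=[CH:5]\c1ccccc1F`, C6-S1 breaks and C5-S1 breaks. C6-C3 rises to a double bond, C8-C5 rises to a double bond, and C3-C8 drops to a single bond. In the product the aryl group stands on the same side of the C8-C5 double bond as the rest of the chain.

From the structures one would expect the climb to be the cost of stretching two carbon-sulfur bonds, repaid only in part by the developing diene. The forecaster reasoned that the aryl group on C5 should conjugate with the forming diene end and ease the climb. It reasoned further that the inward turn of the aryl group would add something back. For the balance of the whole step, the forecaster judged that two lost sigma bonds would be roughly offset by the new pi bonding, so that without entropy the fragmentation should cost energy.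

A convention comes before any value: unless something else is named, an energy here is an electronic energy at ωB97M-V/def2-TZVP on geometries from B3LYP-D3(BJ)/def2-SVP in the gas phase, and a barrier is counted from the reactant at its lowest located minimum. For this saddle point the calculation gives a 33.5 kcal/mol barrier in electronic energy above the reactant at its lowest located minimum at ωB97M-V/def2-TZVP//B3LYP-D3(BJ)/def2-SVP in the gas phase. On the height of the climb, the blind forecast of 31.0 kcal/mol for the barrier in electronic energy above the reactant at its lowest located minimum at ωB97M-V/def2-TZVP//B3LYP-D3(BJ)/def2-SVP in the gas phase was 2.5 kcal/mol too low. The fragments lie at a 15.4 kcal/mol reaction energy in electronic energy between the separate, relaxed molecules of the two sides at ωB97M-V/def2-TZVP//B3LYP-D3(BJ)/def2-SVP in the gas phase. The blind forecast of 13.0 kcal/mol for the reaction energy in electronic energy between the separate, relaxed molecules of the two sides at ωB97M-V/def2-TZVP//B3LYP-D3(BJ)/def2-SVP in the gas phase was 2.4 kcal/mol too low.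

The starting point of the count can be changed. Following the path back from the saddle point leads to a 33.4 kcal/mol barrier in electronic energy above the minimum at the reactant end of the path at ωB97M-V/def2-TZVP//B3LYP-D3(BJ)/def2-SVP in the gas phase.

The level can be changed as well, with the geometries kept: the barrier in electronic energy above the reactant at its lowest located minimum in the gas phase, always with the saddle point and the minima on both sides as optimised at B3LYP-D3(BJ)/def2-SVP, comes to 18.3 kcal/mol at B3LYP-D3(BJ)/def2-SVP, 21.5 kcal/mol at B3LYP/6-31G(d), 30.7 kcal/mol at M06-2X/def2-TZVP and 33.5 kcal/mol at ωB97M-V/def2-TZVP. Against the level of the geometries themselves, going from B3LYP-D3(BJ)/def2-SVP to B3LYP/6-31G(d)//B3LYP-D3(BJ)/def2-SVP, in electronic energy in the gas phase, raises the barrier, counted from the reactant at its lowest located minimum, by 3.2 kcal/mol. For the other functional, going from B3LYP-D3(BJ)/def2-SVP to M06-2X/def2-TZVP//B3LYP-D3(BJ)/def2-SVP, in electronic energy in the gas phase, raises the barrier, counted from the reactant at its lowest located minimum, by 12.4 kcal/mol.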